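Start with the bonds, and read them off the reaction as drawn: `CN(C)C(=O)[C:9]1=[CH:4][N:3](C)[C:1](=[O:6])[C:7]1=O>>CN(C)C(=O)[C:9](/[CH:4]=[N:3]/C)=[C:7]=O.[C-:1]#[O+:6]`. N3-C1 and C1-C7 have to break, and no pair of atoms gets a new bond. As drawn, from left to right, this step is a loss of carbon monoxide from a pyrrole-2,3-dione to an imidoylketene.

Now take the left side apart with me, atom by atom, and keep a pencil in your hand. The reactant `CN(C)C(=O)[C:9]1=[CH:4][N:3](C)[C:1](=[O:6])[C:7]1=O` holds a five-membered ring. Walk round it and you go from C9 to C4, from C4 to N3, from N3 to C1, from C1 to C7, and from C7 back to C9. N3 carries a methyl group, C9 carries the dimethylamide group, C7 carries a carbonyl oxygen, C4 carries a hydrogen, and C1 carries O6.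

Put your finger on C1. Both of its ring bonds are the ones that break, so C1 leaves the ring with O6 as carbon monoxide, `[C-:1]#[O+:6]`. In that drawing, C1 has the formal negative charge and O6 the formal positive one. What stays behind is an open chain, `C/[N:3]=[CH:4]/[C:9](=[C:7]=O)C(=O)N(C)C`. C7 keeps its oxygen and C9 keeps the dimethylamide group. As drawn, N3-C4 rises to a double bond, C7-C9 rises to a double bond, C1-O6 rises to a triple bond, and C9-C4 drops to a single bond. Make sure you can draw both fragments from these labels.

Two conventions come next. The setting, unless another is named: electronic energy, B3LYP-D3(BJ)/def2-SVP, the gas phase, with a barrier measured from the minimum at the reactant end of the path. Bond orders need a definition as well: by bond order is meant the Wiberg bond order in the IAO basis.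

Now look at N3-C1 and C1-C7: 26% into the stretch of the path in which the bonds change, the electronic energy at B3LYP-D3(BJ)/def2-SVP in the gas phase stands at 28.8 kcal/mol above the minimum at the reactant end of the path; N3-C1 is 1.69 Å long (bond order 0.74), C1-C7 is 1.90 Å long (0.64).

Where does the transition state lie? The transition state is reached at 58% of the stretch of the path in which the bonds change. And how high does it stand? You read off a 42.4 kcal/mol barrier in electronic energy above the minimum at the reactant end of the path at B3LYP-D3(BJ)/def2-SVP in the gas phase, with a 40.6 kcal/mol barrier in electronic energy above the minimum at the reactant end of the path at ωB97M-V/def2-TZVP//B3LYP-D3(BJ)/def2-SVP in the gas phase right beside it. How far have the breaking bonds come there in bond order? The two breaking bonds have made 74% of their change in bond order at the transition state, on average: by that measure (under 40% early, over 60% late) it is late; where it lies on the way, in per cent of the stretch, is another measure. The path has a single stage.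

Stay with C1 and its two bonds: 98% into the stretch of the path in which the bonds change, the electronic energy at B3LYP-D3(BJ)/def2-SVP in the gas phase stands at 39.1 kcal/mol above the minimum at the reactant end of the path; N3-C1 is 2.55 Å long (bond order 0.10), C1-C7 is 2.78 Å long (0.04). The path goes on beyond the point at 98% of that stretch: the energy there is still 4.3 kcal/mol above the minimum at the product end of the path. The calculation gives a 34.8 kcal/mol reaction energy in electronic energy between the minima at the two ends of the path at B3LYP-D3(BJ)/def2-SVP in the gas phase. B3LYP-D3(BJ)/def2-SVP puts this step's reaction energy too high: on the same geometries ωB97M-V/def2-TZVP gives +26.5 kcal/mol.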